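`N[CH2:6][OH:9].C/[CH:8]=[CH:3]\N`

Four bonds have to change hands here. C6-H6 breaks and O9-H9 breaks in `N[CH2:6][OH:9]`, while H6-C3 forms and H9-C8 forms on `C/[CH:8]=[CH:3]\N`. Along the way C6-O9 rises to a double bond and C3-C8 drops to a single bond. What leaves the step is `NC=O` and `CCCN`: two hydrogens have moved from one molecule onto the alkene carbons of the other.

Count the atoms involved: C6, H6, C3, C8, H9 and O9. At the saddle point these reacting atoms form a ring of six. That saddle point, and the minima on both sides of it, were optimised at B3LYP-D3(BJ)/def2-SVP in the gas phase; every other level is a single point on those same structures.

As a synthetic chemist I want to know two things before I quote a number from a study like this. How high is the hill that the two molecules have to cross? And how much does the answer move when the level is changed while the structures stay as they are?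

A word on bookkeeping comes before any energy: what follows is electronic energy at B3LYP-D3(BJ)/def2-SVP in the gas phase wherever nothing else is named, with each barrier counted from the separated molecules.

Starting with the geometry's own level, the calculation gives a barrier of 26.1 kcal/mol in electronic energy above the separated molecules at B3LYP-D3(BJ)/def2-SVP in the gas phase. Next, with the dispersion term left out, the calculation gives a barrier of 30.9 kcal/mol in electronic energy above the separated molecules at B3LYP/def2-SVP//B3LYP-D3(BJ)/def2-SVP in the gas phase. The third level on these structures yields a barrier of 37.7 kcal/mol in electronic energy above the separated molecules at M06-2X/def2-TZVP//B3LYP-D3(BJ)/def2-SVP in the gas phase.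

What does the step give back once the hydrogens have arrived? For the geometry's own level the calculation gives a reaction energy in electronic energy between the separate, relaxed molecules of the two sides at B3LYP-D3(BJ)/def2-SVP in the gas phase that comes to -24.5 kcal/mol. The second level yields a reaction energy in electronic energy between the separate, relaxed molecules of the two sides at B3LYP/def2-SVP//B3LYP-D3(BJ)/def2-SVP in the gas phase that comes to -24.2 kcal/mol. The third yields a reaction energy in electronic energy between the separate, relaxed molecules of the two sides at M06-2X/def2-TZVP//B3LYP-D3(BJ)/def2-SVP in the gas phase that comes to -21.0 kcal/mol.

Now the shifts in the barrier against the geometry's own level, in the same order. According to the calculation, at B3LYP-D3(BJ)/def2-SVP, in electronic energy, the D3(BJ) dispersion term lowers the barrier, counted from the separated molecules, by 4.8 kcal/mol. For the third level, going from B3LYP-D3(BJ)/def2-SVP to M06-2X/def2-TZVP//B3LYP-D3(BJ)/def2-SVP, in electronic energy in the gas phase, raises the barrier, counted from the separated molecules, by 11.7 kcal/mol.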